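Two new bonds have to form in `CC[C:4]#[N+:9][O-:8].CN(C)[C:2]#[C:1]C>>CC[c:4]1[n:9][o:8][c:2](N(C)C)[c:1]1C`: C4-C1 and O8-C2. Which atoms are these? C4 carries the ethyl group and is triply bonded to N9, and O8 is the negatively charged oxygen on N9. C1 carries the methyl group, C2 carries the dimethylamino group, and the two share a carbon-carbon triple bond. Once both new bonds stand, C4, N9, O8, C2 and C1 make up the five-membered ring of the drawn product. As drawn, from left to right, this step is a 1,3-dipolar cycloaddition of a nitrile oxide to an alkyne.

The saddle point and the minima on both sides were optimised at B3LYP-D3(BJ)/def2-SVP in the gas phase. At the saddle point the reacting atoms form a ring of five atoms. Every other level you meet today is a single point on those geometries. What should you ask? How high is the barrier at each level, and how far does each number stand from the one at the geometry's own level? Energies are given in electronic energy at B3LYP-D3(BJ)/def2-SVP in the gas phase and a barrier is counted from the complex of the two partners, unless something else is named. Your reference number is a barrier of 15.9 kcal/mol at B3LYP-D3(BJ)/def2-SVP in the gas phase, in electronic energy, above the complex of the two partners.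

Now the single points. Keep the geometries, and the first one brings a barrier of 14.8 kcal/mol at B3LYP/6-31G(d)//B3LYP-D3(BJ)/def2-SVP in the gas phase, in electronic energy, above the complex of the two partners. The second brings a barrier of 17.3 kcal/mol at B3LYP/def2-SVP//B3LYP-D3(BJ)/def2-SVP in the gas phase, in electronic energy, above the complex of the two partners. Three levels remain, and what do they give? The third yields a barrier of 21.5 kcal/mol at M06-2X/def2-TZVP//B3LYP-D3(BJ)/def2-SVP in the gas phase, in electronic energy, above the complex of the two partners. Beside it stands a barrier of 19.6 kcal/mol at ωB97M-V/def2-TZVP//B3LYP-D3(BJ)/def2-SVP in the gas phase, in electronic energy, above the complex of the two partners. The fifth single point gives a barrier of 20.2 kcal/mol at ωB97X-D/def2-SVP//B3LYP-D3(BJ)/def2-SVP in the gas phase, in electronic energy, above the complex of the two partners.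

What about the other end of the path? Your reference here is a -74.8 kcal/mol reaction energy at B3LYP-D3(BJ)/def2-SVP in the gas phase, in electronic energy, between the minima at the two ends of the path. In the same order, the first two single points bring a -77.2 kcal/mol reaction energy at B3LYP/6-31G(d)//B3LYP-D3(BJ)/def2-SVP in the gas phase, in electronic energy, between the minima at the two ends of the path and a -73.1 kcal/mol reaction energy at B3LYP/def2-SVP//B3LYP-D3(BJ)/def2-SVP in the gas phase, in electronic energy, between the minima at the two ends of the path. Next come a -75.6 kcal/mol reaction energy at M06-2X/def2-TZVP//B3LYP-D3(BJ)/def2-SVP in the gas phase, in electronic energy, between the minima at the two ends of the path and a -81.2 kcal/mol reaction energy at ωB97M-V/def2-TZVP//B3LYP-D3(BJ)/def2-SVP in the gas phase, in electronic energy, between the minima at the two ends of the path. The fifth closes the set with a -81.4 kcal/mol reaction energy at ωB97X-D/def2-SVP//B3LYP-D3(BJ)/def2-SVP in the gas phase, in electronic energy, between the minima at the two ends of the path.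

Back to the saddle point: how far does each barrier stand from your reference number? Take the levels in the same order once more. In electronic energy in the gas phase, the change from B3LYP-D3(BJ)/def2-SVP to B3LYP/6-31G(d)//B3LYP-D3(BJ)/def2-SVP lowers the barrier, counted from the complex of the two partners, by 1.1 kcal/mol. For the second single point, in electronic energy in the gas phase, the change from B3LYP-D3(BJ)/def2-SVP to B3LYP/def2-SVP//B3LYP-D3(BJ)/def2-SVP raises the barrier, counted from the complex of the two partners, by 1.4 kcal/mol. In the third case, in electronic energy in the gas phase, the change from B3LYP-D3(BJ)/def2-SVP to M06-2X/def2-TZVP//B3LYP-D3(BJ)/def2-SVP raises the barrier, counted from the complex of the two partners, by 5.6 kcal/mol. For the fourth, in electronic energy in the gas phase, the change from B3LYP-D3(BJ)/def2-SVP to ωB97M-V/def2-TZVP//B3LYP-D3(BJ)/def2-SVP raises the barrier, counted from the complex of the two partners, by 3.7 kcal/mol. And for the fifth, in electronic energy in the gas phase, the change from B3LYP-D3(BJ)/def2-SVP to ωB97X-D/def2-SVP//B3LYP-D3(BJ)/def2-SVP raises the barrier, counted from the complex of the two partners, by 4.3 kcal/mol.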